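We put the step on the board with its labels: `FC(F)[CH2:1][OH:9].COC[C:8](C)=[O:2]>>FC(F)[CH:1]=[O:9].COC[C@H:8](C)[OH:2]`. The bonds to account for are these: H1-C8 and H9-O2 form, H1-C1 and O9-H9 break. On the left, C1 of `[OH:9][CH2:1]C(F)F` carries H1 and O9, O9 carries H9, and C1 is joined to the carbon with the two fluorines. In `COC[C:8](C)=[O:2]`, C8 is the carbonyl carbon, double-bonded to O2, with a methyl group and a methoxymethyl group on it. C1-O9 rises to a double bond and C8-O2 drops to a single bond. On the right stand `[O:9]=[CH:1]C(F)F` and `COC[C@H:8](C)[OH:2]`, with the former H1 now on C8 and the former H9 on O2.

As drawn, from left to right, this step is an uncatalysed transfer of two hydrogens from an alcohol to a carbonyl group.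

Two questions stand open for us. How high is the saddle point that carries H1 and H9 across? And how far does that number differ from one level of theory to the next?

The saddle point and the minima on both sides are optimised at B3LYP-D3(BJ)/def2-SVP, and each of the other levels is a single point on those structures. Here the level is B3LYP-D3(BJ)/def2-SVP in the gas phase, energies are told in electronic energy and a barrier is measured from the separated molecules, save where something else is named. Our step shows a barrier that comes to 22.0 kcal/mol above the separated molecules, in electronic energy at B3LYP-D3(BJ)/def2-SVP in the gas phase. Between the two sides of the board stands an 8.9 kcal/mol reaction energy between the separate, relaxed molecules of the two sides, in electronic energy at B3LYP-D3(BJ)/def2-SVP in the gas phase.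

Now we leave the structures as they are and take one basis set after the other. The name of the functional stays on the board, and we write the second basis set beside it. The step now shows a barrier that comes to 29.4 kcal/mol above the separated molecules, in electronic energy at B3LYP-D3(BJ)/def2-TZVP//B3LYP-D3(BJ)/def2-SVP in the gas phase. The two sides now carry a 9.0 kcal/mol reaction energy between the separate, relaxed molecules of the two sides, in electronic energy at B3LYP-D3(BJ)/def2-TZVP//B3LYP-D3(BJ)/def2-SVP in the gas phase. From B3LYP-D3(BJ)/def2-SVP to B3LYP-D3(BJ)/def2-TZVP//B3LYP-D3(BJ)/def2-SVP the barrier, counted from the separated molecules, rises by 7.4 kcal/mol; both barriers are in electronic energy in the gas phase.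

Next we swap the name of the functional for the other one on our list, and the second basis set stays. The step then shows a barrier that comes to 31.9 kcal/mol above the separated molecules, in electronic energy at M06-2X/def2-TZVP//B3LYP-D3(BJ)/def2-SVP in the gas phase. The two sides then carry a 9.2 kcal/mol reaction energy between the separate, relaxed molecules of the two sides, in electronic energy at M06-2X/def2-TZVP//B3LYP-D3(BJ)/def2-SVP in the gas phase. From B3LYP-D3(BJ)/def2-SVP to M06-2X/def2-TZVP//B3LYP-D3(BJ)/def2-SVP the barrier, counted from the separated molecules, rises by 9.9 kcal/mol; both barriers are in electronic energy in the gas phase.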